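The structures as drawn are these: `[CH:4]#[N+:2][CH2-:5].c1cc([C:7]#[CH:1])ccn1>>c1cc([C:7]2=[CH:1][CH:4]=[N:2][CH2:5]2)ccn1`. On the left, C4 carries one hydrogen and is joined to N2, and N2 is joined to C5, a methylene end. N2 carries the formal positive charge and C5 the formal negative one. In the other molecule, C1 carries a hydrogen and C7 carries the pyridine ring, attached through the ring carbon opposite the ring nitrogen.

The step drawn here, read from left to right, is a 1,3-dipolar cycloaddition of a nitrile ylide to an alkyne.

Partner A is `[CH:4]#[N+:2][CH2-:5]`, which bears N2, C4 and C5, and partner B is `[CH:1]#[C:7]c1ccncc1`, which bears C1 and C7. Two bonds have to form: C4-C1 closes one side of the new ring and C5-C7 closes the other. C1-C7, a triple bond on the left, is a double bond on the right, and N2-C4 likewise goes from triple to double. The product is drawn with a five-membered ring.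

The forecaster pictured C5 as the nucleophilic end of partner A and C4 as its electrophilic end, which is probably mistaken, as the nucleophilic end of a simple nitrile ylide is usually the nitrile carbon, here C4. It reasoned that partner A should be very reactive, and that the pyridine ring should help by lowering the empty orbital of the triple bond. It judged that joining C5 to the substituted carbon C7 would cost some energy. The forecaster concluded that the barrier should be low but not minimal. It reasoned that C5 would lead the bond formation since partner A should bend further at C5 than at C4. It expected C5-C7 to be shorter than C4-C1 at the transition state and further advanced in bond order.

Now the transition state. The optimised structure has lengths of 2.31 Å for C4-C1 and 2.62 Å for C5-C7 at the transition state. The forecast of 2.40 Å for C4-C1 was 0.09 Å too long, which counts as a hit. The forecast of 2.26 Å for C5-C7 was 0.36 Å too short. For comparison, the ring carries C4-C1 at 1.46 Å at the product end of the path and C5-C7 at 1.51 Å.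

Bond orders give a second measure of the two contacts. Charges are IAO charges and bond orders are Wiberg bond orders in the IAO basis, at B3LYP-D3(BJ)/def2-SVP. C4-C1 stands at 23% of its change in bond order at the transition state, and C5-C7 stands at 15% of its change in bond order. The saddle point carries a synchronicity of 0.79 at the transition state. The blind forecast that C5-C7 would be further along than C4-C1 at the transition state has the numbers leaning against it: they put C4-C1 ahead, though not by enough on every measure for a firm call. The transition state is early, and along the path the bonds change in one stage.

Which partner gives electrons at this point? Partner A has given up 0.16 e of charge at the transition state, and partner B has taken up 0.16 e of charge at the transition state.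

How high is the barrier? For the energies, barriers are counted from the separated molecules; unless something else is named they are given in electronic energy, in the gas phase, at ωB97X-D/def2-TZVP//B3LYP-D3(BJ)/def2-SVP. The calculation finds a barrier of 8.1 kcal/mol in electronic energy above the separated molecules at ωB97X-D/def2-TZVP//B3LYP-D3(BJ)/def2-SVP in the gas phase. The blind forecast of 9.0 kcal/mol for the barrier in electronic energy above the separated molecules at ωB97X-D/def2-TZVP//B3LYP-D3(BJ)/def2-SVP in the gas phase was 0.9 kcal/mol too high, which counts as a hit.

What does it cost to bend each partner into shape, and what comes back from their contact? The 8.6 kcal/mol of electronic energy to distort partner A, the 5.7 kcal/mol of electronic energy to distort partner B and the electronic interaction energy of -10.2 kcal/mol between them add up to the barrier of 4.1 kcal/mol in electronic energy above the separated molecules at B3LYP-D3(BJ)/def2-SVP in the gas phase.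

Where does the step end? Across the whole step stands a reaction energy of -96.1 kcal/mol in electronic energy between the separate, relaxed molecules of the two sides at ωB97X-D/def2-TZVP//B3LYP-D3(BJ)/def2-SVP in the gas phase.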